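The trimethylsilyl member: `C[Si](C)(C)/[CH:1]=[CH:5]/[CH2:7][B:2](Cl)Cl>>C[Si](C)(C)[C@H:1]([CH:5]=[CH2:7])[B:2](Cl)Cl`

The isopropoxy member: `CC(C)O/[CH:1]=[CH:5]/[CH2:7][B:2](Cl)Cl>>CC(C)O[C@@H:1]([CH:5]=[CH2:7])[B:2](Cl)Cl`

The two reactions shown share their class: either one, taken from left to right as drawn, is a 1,3-borotropic shift of an allylboron compound.

Common to both members: a chain of three carbons, C1, C5 and C7, and a boron, B2, carrying two chlorine atoms. Each left-hand side is an open-chain alkene with B2 on the methylene end, C7, and the varied group on the opposite end, C1. Each right-hand side has B2 and that group on the same carbon, C1, and a terminal vinyl group made up of C5 and C7, with C7 a bare methylene end. The bond changes are the same in both members. B2-C1 is a new bond. B2-C7 is lost. C7-C5 rises to a double bond. C5-C1 drops to a single bond. The one group changed is the group on C1: trimethylsilyl, joined through silicon, in the trimethylsilyl member; isopropoxy, joined through oxygen, in the isopropoxy member. On both sides it sits directly on C1, an atom whose bonds change. On the left-hand side, C5 and C7 stand between it and B2. On the right-hand side, C1 carries it, B2, C5 and one hydrogen, and is a stereocentre as drawn.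

Right-hand side less left-hand side, taken between the reactant and the product, each at its lowest located minimum: that is either member's reaction energy; reactants and products keep the structures optimised at B3LYP-D3(BJ)/def2-SVP, where their harmonic frequencies are computed as well; neither the level nor the medium changes: each number is a reaction energy at B3LYP-D3(BJ)/def2-SVP in the gas phase; lower means more negative or less positive, and a lower member is named only where the two differ by more than 1.0 kcal/mol; in the zero-point-corrected energy each molecule's electronic energy is raised by the zero-point energy of its harmonic vibrations. In electronic energy the reaction energy of the trimethylsilyl member is -5.6 kcal/mol and that of the isopropoxy member 10.1 kcal/mol; the trimethylsilyl member's reaction energy is the lower of the two, by 15.7 kcal/mol. In the zero-point-corrected energy, -5.4 kcal/mol is computed as the reaction energy of the trimethylsilyl member, 9.3 kcal/mol as that of the isopropoxy member; the two differ by 14.7 kcal/mol, with the trimethylsilyl member the lower. The difference, the isopropoxy member's reaction energy less the trimethylsilyl member's, is what a formal exchange would cost or give: the isopropoxy member's reaction forwards together with the trimethylsilyl member's backwards. From electronic energy to the zero-point-corrected energy, +0.2 kcal/mol is the shift of the trimethylsilyl member's reaction energy and -0.8 kcal/mol that of the isopropoxy member's; the difference was +15.7 kcal/mol and becomes +14.7 kcal/mol: a change of 1.0 kcal/mol. From 89 reactions of this class 88 pairs were formed and counted: the median sizes are 0.2 kcal/mol for the shift of a reaction energy and 0.4 kcal/mol for the change of a difference; in eight pairs out of ten the change stays at 0.6 kcal/mol or less; for the 69 pairs that can be ranked in electronic energy, the ranking in the zero-point-corrected energy is the same in 69, reversed in none and too close to call in none; this pair was itself counted. If the pair is a new one of this class, estimate the difference in the zero-point-corrected energy by the one in electronic energy; eight times out of ten the two lie within 0.6 kcal/mol; in 69 of the 69 ranked pairs the lower member stays the same; in this class one reaction energy alone shifts no more than a difference changes: 0.2 kcal/mol against 0.4 kcal/mol in the median; whether the harmonic treatment is right in itself, these counts do not say. In this pair the difference changes by 1.0 kcal/mol, outside the rule's 0.6 kcal/mol; and the trimethylsilyl member keeps the lower reaction energy from electronic energy to the zero-point-corrected energy.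

How often such an estimate holds was counted on some computed cases of the class; for further cases it may hold less often.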